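How far has each hydrogen travelled at the top of the climb when this ring passes two of them across to this double bond? The step as drawn is `C[C:9]1=[CH:5][CH2:13][CH2:7][CH:6]=[C:8]1C=O.N#C/[CH:12]=[CH:3]\C#N>>C[c:9]1[cH:5][cH:13][cH:7][cH:6][c:8]1C=O.N#C[CH2:12][CH2:3]C#N`.

As drawn, from left to right, this step is a transfer of two hydrogens from a dihydroarene to an alkene, drawn as one step.

Partner A is `C[C:9]1=[CH:5][CH2:13][CH2:7][CH:6]=[C:8]1C=O`, which bears C13, H7, C5, C6, C7, C8, C9 and H13, and partner B is `N#C/[CH:12]=[CH:3]\C#N`, which bears C3 and C12. C13 and C7 are neighbours in the six-membered ring of partner A. H13 sits on C13 and H7 on C7, and the drawn double bonds of that ring are C9-C5 and C6-C8. A methyl group stands on C9 and a formyl group on C8, so the two ends of the ring carry different groups. In partner B, C12 and C3 are joined by a double bond, and each bears a cyano group. H13 has to land on C12 and H7 on C3. The new bonds are H13-C12 and H7-C3, the bonds that break are H13-C13 and C7-H7, and C12-C3 drops to a single bond.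

With different groups at the two ends of the ring, do the two hydrogens leave at the same pace? And at the top of the climb, where does each stand between its old carbon and its new one?

The ring brings H13-C13 at 1.10 Å at the reactant end of the path and C7-H7 at 1.11 Å. The finished bonds are H13-C12 at 1.10 Å at the product end of the path and H7-C3 at 1.10 Å. The saddle point shows H13-C12 at 1.48 Å and H7-C3 at 1.48 Å and H13-C13 at 1.28 Å and C7-H7 at 1.29 Å at the transition state. One note on terms: the bond orders are of Wiberg's kind, in the IAO basis and the charges are IAO charges, at B3LYP-D3(BJ)/def2-SVP. For the two bonds on the ring, the bond order of H13-C13 at the transition state, 0.55, and that of C7-H7, 0.54, are about the same. For the two bonds on partner B, the bond order of H13-C12 at the transition state, 0.35, and that of H7-C3, 0.36, are about the same. On the ring side, at the transition state, H13-C13 and C7-H7 are about equally far along, and along the path C7-H7 and H13-C13 change together. On the side of partner B, H7-C3 and H13-C12 are about equally far along at the transition state, and along the path H7-C3 and H13-C12 change together. Over the whole step, on average the four forming and breaking bonds stand at 40% of their change in bond order at the transition state, and this is an early transition state. Along the path the bonds change in one stage.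

Which partner gives up electrons? Partner A has given up 0.27 e of charge at the transition state, and partner B has taken up 0.27 e of charge at the transition state.

How high is the climb? Unless the sentence names something else, read every energy as electronic energy at ωB97M-V/def2-TZVP on geometries from B3LYP-D3(BJ)/def2-SVP in the gas phase and every barrier as measured from the separated molecules. For this step the calculation arrives at a barrier of 32.2 kcal/mol above the separated molecules, in electronic energy at ωB97M-V/def2-TZVP//B3LYP-D3(BJ)/def2-SVP in the gas phase.

What does it cost to bend each partner into its transition-state shape? The 32.0 kcal/mol of electronic energy to distort partner A, the 12.3 kcal/mol of electronic energy to distort partner B and the electronic interaction energy of -23.0 kcal/mol between them add up to the barrier of 21.3 kcal/mol in electronic energy above the separated molecules at B3LYP-D3(BJ)/def2-SVP in the gas phase.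

Where does the step end? It closes with a reaction energy of -38.8 kcal/mol between the separate, relaxed molecules of the two sides, in electronic energy at ωB97M-V/def2-TZVP//B3LYP-D3(BJ)/def2-SVP in the gas phase.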